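`N#Cc1cccc([C@@H:3]([F:5])[CH2:1][SiH3:4])c1`

What does this step do to the bonds of its one reactant, and how is its reaction energy to be read? On the left, the benzylic carbon C3 bears the fluorine F5 and the aromatic ring, and the neighbouring methylene carbon C1 bears the silyl group around Si4. The step as drawn is `N#Cc1cccc([C@@H:3]([F:5])[CH2:1][SiH3:4])c1>>N#Cc1cccc([CH:3]=[CH2:1])c1.[F:5][SiH3:4]`. As drawn, from left to right, this step is a four-centre beta-elimination of a 2-substituted ethylsilane.

The left side holds the single molecule `N#Cc1cccc([C@@H:3]([F:5])[CH2:1][SiH3:4])c1`, a benzene ring with a cyano group meta to the two-carbon chain. C3 is a stereocentre, with one hydrogen as its fourth substituent. Si4 and F5 are linked through C1 and C3 in this molecule. The right side holds two molecules: `[CH2:1]=[CH:3]c1cccc(C#N)c1`, a styrene with the cyano group meta to the vinyl group, and `[F:5][SiH3:4]`, fluorosilane. The new single bond on the product side is Si4-F5, which joins the silicon directly to the fluorine. Gone from the product side are C3-F5 and Si4-C1, one carbon-fluorine bond and one carbon-silicon bond. C1-C3, a single bond on the left, is a double bond on the right, with C1 as the methylene end of the vinyl group. The stereocentre at C3 is gone on the product side.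

Each reaction energy is the difference between the separate, relaxed molecules of the two sides: what the product side has, less what the reactant side has; throughout this class one molecule becomes two; the geometries, the harmonic frequencies and the energies all come from one level, B3LYP-D3(BJ)/def2-SVP in the gas phase; 298.15 K, every species an ideal gas at 1 atm. A correction of -13.3 kcal/mol leads from this step's reaction energy of -9.6 kcal/mol in electronic energy to -22.9 kcal/mol in free energy. By itself the entropy term is -11.6 kcal/mol: each of the two products has translation and rotation of its own, where the one reactant had a single share; beside the entropy term stands -1.7 kcal/mol of zero-point energy and thermal enthalpy. Whatever the class, over 8,144 computed steps in which one molecule becomes two, the largest with 24 non-hydrogen atoms, the median of the corrections is -15.1 kcal/mol and four in five fall between -17.1 kcal/mol and -13.3 kcal/mol; without a class to go by, the estimate is the electronic reaction energy less 15.1 kcal/mol, give or take 2.0 kcal/mol. That margin comes from the steps counted, most of which lose a small molecule, and does not hold for every class: many steps that split a molecule take off about 18 kcal/mol. In this one class 158 steps are counted: median correction -13.3 kcal/mol, four fifths of them between -14.4 kcal/mol and -12.7 kcal/mol; this step lies inside that range. The reaction energy in free energy of a further step of this class is estimated by its electronic reaction energy less 13.3 kcal/mol, the margin being 1.1 kcal/mol (how far that range reaches from its median); a margin here is on the correction alone, not on the reaction energy's own accuracy. This step by the coarser rule: -24.7 kcal/mol, against -22.9 kcal/mol from the calculation, a gap of 1.8 kcal/mol, inside that rule's margin of 2.0 kcal/mol. The class's rule on this step: -9.6 kcal/mol less 13.3 kcal/mol gives -22.9 kcal/mol, which is the computed value to the tenth; here the class's rule comes nearer.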